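The groups on and next to the reacting atoms can be read straight off the drawing: `COC(=O)C[C:8]1=[CH:3][CH:5]=[CH:4][C@:2]1(C)[CH:9]=O>>COC(=O)C[C@@:8]1([CH:9]=O)[CH:3]=[CH:5][CH:4]=[C:2]1C`. As drawn, from left to right, this step is a [1,5]-sigmatropic shift of an acyl group around a cyclopentadiene ring. The reactant is built on a ring of five carbons, running C2, C8, C3, C5, C4 and back to C2. C2 is the one saturated ring carbon. It has four carbon neighbours: the ring atoms C8 and C4, a methyl group, and the aldehyde carbon C9, which bears one hydrogen and a doubly bonded oxygen. The drawing marks C2 as a stereocentre. Next to it stands C8, a ring carbon with no hydrogen, which carries a methylene group leading on to a methyl ester. C3, C5 and C4 each bear one hydrogen. The ring double bonds are C8-C3 and C5-C4, linked through the single bond C3-C5, and the two ends of this diene, C8 and C4, are the two ring neighbours of C2.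

One bond breaks and one forms at the aldehyde carbon: C9-C2 breaks and C9-C8 forms. The aldehyde group stays whole, with its hydrogen and oxygen on C9. In the ring, C8-C3 drops to a single bond, C5-C4 drops to a single bond, C3-C5 rises to a double bond and C2-C4 rises to a double bond. In the product, the saturated ring carbon and stereocentre is C8, bearing the aldehyde group and the methylene arm of the ester on the same atom, and C2 is a doubly bonded ring carbon with its methyl group. Barriers from the reactant at its lowest located minimum, in electronic energy, in the gas phase, on geometries optimised at B3LYP-D3(BJ)/def2-SVP. From B3LYP-D3(BJ)/def2-SVP to ωB97M-V/def2-TZVP this step's barrier goes from 14.5 kcal/mol to 14.1 kcal/mol: by -0.4 kcal/mol. That move has a median of +2.2 kcal/mol in its class (60 steps computed alike) and runs from 0.0 kcal/mol to +3.2 kcal/mol in eight of ten: this step lies under the lower end of that span. In eight of ten or more of these steps the class's median, added to the barrier at B3LYP-D3(BJ)/def2-SVP, gave the barrier at ωB97M-V/def2-TZVP to within 2.2 kcal/mol: on a next step of the class computed alike allow for that much. Tried on this step: 16.7 kcal/mol expected, 14.1 kcal/mol found at ωB97M-V/def2-TZVP: off by 2.6 kcal/mol, outside the allowance.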